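`COC(=O)CC[C@@:6]1(F)[N:4]=[N:3]1>>COC(=O)CC[C:6]F.[N:4]#[N:3]`

`N#CC[C@:6]1([F:5])[N:4]=[N:3]1>>N#CC[C:6][F:5].[N:4]#[N:3]`

Each of the two reactions drawn here, read from left to right, is a loss of dinitrogen from a diazirine to a carbene.

The (methoxycarbonyl)methyl member and the cyano member differ in one group. In each molecule a methylene carbon is attached to C6; in the (methoxycarbonyl)methyl member this carbon carries a (methoxycarbonyl)methyl group, a second methylene unit joined to a methyl ester, and in the cyano member it carries a cyano group. The changed group therefore stands on the atom next to C6, and neither that atom nor the group has a bond that breaks or forms. Each reactant holds a three-membered ring of one carbon and two nitrogen atoms, with a double bond between the nitrogens. The ring carbon, C6, has four neighbours: both ring nitrogens, a fluorine atom and the methylene carbon. In both reactions two bonds break, C6-N4 and C6-N3, and no new bond forms between separate atoms. N4-N3, drawn double in the ring, is drawn triple in the product. The products are dinitrogen, made of N3 and N4, and a carbene whose divalent centre is C6, still bonded to fluorine and to the chain. Neither product holds a ring.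

The barriers are given in electronic energy, in the gas phase; the energies at both levels rest on the geometries optimised at B3LYP-D3(BJ)/def2-SVP; the two barriers have the same kind of zero: the reactant at its lowest located minimum; two barriers that lie 1.0 kcal/mol or less apart count as too close to call. The (methoxycarbonyl)methyl member comes to a barrier of 35.3 kcal/mol at B3LYP/def2-SVP, the cyano member to one of 36.6 kcal/mol; between the two lies a gap of 1.3 kcal/mol, the (methoxycarbonyl)methyl member being the lower. For the (methoxycarbonyl)methyl member the barrier at B3LYP-D3(BJ)/def2-SVP is 35.5 kcal/mol, for the cyano member it is 36.3 kcal/mol: the two lie 0.8 kcal/mol apart, too close to call. Between B3LYP/def2-SVP and B3LYP-D3(BJ)/def2-SVP the two barriers move by +0.2 kcal/mol (the (methoxycarbonyl)methyl member) and -0.3 kcal/mol (the cyano member); with its sign, as the cyano member's barrier less the (methoxycarbonyl)methyl member's, the gap reads +1.3 kcal/mol and then +0.8 kcal/mol: a move of 0.5 kcal/mol. For the 102 pairs counted in this class, which 78 reactions make up, a gap moves by 0.4 kcal/mol in the median where a barrier moves by 0.5 kcal/mol (sizes alone), and by 0.7 kcal/mol or less in eight pairs of ten; where the gap is called at B3LYP/def2-SVP, in 61 pairs, the order holds at B3LYP-D3(BJ)/def2-SVP in 55, turns in none and is too close to call in 6; this pair is one of those counted. With a further pair of the class in view, the gap at B3LYP/def2-SVP stands for the gap at B3LYP-D3(BJ)/def2-SVP, give or take 0.7 kcal/mol in eight cases of ten; a single barrier moves further, though by less than twice as much: 0.5 kcal/mol in the median against 0.4 kcal/mol; how true either level is lies outside these numbers. This pair's gap moves by 0.5 kcal/mol, within the allowance of 0.7 kcal/mol; and the order that is called at B3LYP/def2-SVP cannot be called at B3LYP-D3(BJ)/def2-SVP.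

How often such an estimate holds was counted on some computed cases of the class; for further cases it may hold less often.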